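The diene `CO[C:3]1=[CH:6][CH:1]=[CH:2]C1` is a five-membered ring that carries a methoxy group on C3, one end of its diene unit; the other end, C2, bears only hydrogen. Its partner `[CH2:7]=[C:5](Br)C=O` has a bromine atom and an aldehyde group on C5, while C7 is an unsubstituted methylene end. In the product `CO[C@:3]12[CH:6]=[CH:1][C@H:2](C1)[C@:5](Br)(C=O)[CH2:7]2` the bonds C3-C7 and C2-C5 are new bonds. C3-C6, C1-C2 and C7-C5 each drop to a single bond, and C6-C1 rises to a double bond. The reacting atoms form a ring of six atoms at the transition state, which is exo with the s-cis partner.

The forecaster reasoned that the methoxy group feeds electron density into the diene and that the aldehyde group pulls density out of the alkene. From such a pairing the forecaster expected a climb typical of two partners that are both activated. It reasoned that two pi bonds are traded for two sigma bonds, so the step should release much energy. The forecaster thought that the new quaternary carbon and the substituted bridgehead would take a little of that release away.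

For the energies, what follows is electronic energy at ωB97M-V/def2-TZVP on geometries from B3LYP-D3(BJ)/def2-SVP in the gas phase wherever nothing else is named, with each barrier counted from the separated molecules. The saddle point stands as a 12.3 kcal/mol barrier in electronic energy above the separated molecules at ωB97M-V/def2-TZVP//B3LYP-D3(BJ)/def2-SVP in the gas phase. On this height, the blind forecast of 14.5 kcal/mol for the barrier in electronic energy above the separated molecules at ωB97M-V/def2-TZVP//B3LYP-D3(BJ)/def2-SVP in the gas phase lies 2.2 kcal/mol over the calculated value. Between the two sides the calculation finds a reaction energy of -28.4 kcal/mol in electronic energy between the separate, relaxed molecules of the two sides at ωB97M-V/def2-TZVP//B3LYP-D3(BJ)/def2-SVP in the gas phase. The blind forecast of -30.0 kcal/mol for the reaction energy in electronic energy between the separate, relaxed molecules of the two sides at ωB97M-V/def2-TZVP//B3LYP-D3(BJ)/def2-SVP in the gas phase lies 1.6 kcal/mol under the calculated value and counts as a hit.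

The same saddle point carries other numbers once the kind of energy is changed. With vibrations in their ground state included, it becomes a 13.9 kcal/mol barrier in electronic energy with zero-point energy above the separated molecules at ωB97M-V/def2-TZVP//B3LYP-D3(BJ)/def2-SVP in the gas phase. The thermal step leads to a 13.3 kcal/mol barrier in enthalpy above the separated molecules at ωB97M-V/def2-TZVP//B3LYP-D3(BJ)/def2-SVP in the gas phase. Next comes a 27.6 kcal/mol barrier in free energy (harmonic, 1 atm) above the separated molecules at ωB97M-V/def2-TZVP//B3LYP-D3(BJ)/def2-SVP in the gas phase. In the treatment of low modes after Grimme, the entropy of each vibration lies between that of a harmonic oscillator and that of a free rotor, closer to the rotor the softer the vibration, while zero-point energy and enthalpy stay harmonic. This treatment yields a 28.0 kcal/mol barrier in free energy (low modes after Grimme, 1 atm) above the separated molecules at ωB97M-V/def2-TZVP//B3LYP-D3(BJ)/def2-SVP in the gas phase. A change of the standard state gives a 26.1 kcal/mol barrier in free energy (low modes after Grimme, 1 M) above the separated molecules at ωB97M-V/def2-TZVP//B3LYP-D3(BJ)/def2-SVP in the gas phase.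

The remaining choice is the starting point of the count. The two partners can form a complex, and from there the saddle point is an 18.0 kcal/mol barrier in electronic energy above the complex of the two partners at ωB97M-V/def2-TZVP//B3LYP-D3(BJ)/def2-SVP in the gas phase. In free energy the same zero gives a 21.3 kcal/mol barrier in free energy (harmonic, 1 atm) above the complex of the two partners at ωB97M-V/def2-TZVP//B3LYP-D3(BJ)/def2-SVP in the gas phase. As to the distance between the two zeros, counted from the complex of the two partners the barrier in electronic energy at B3LYP-D3(BJ)/def2-SVP in the gas phase is 8.6 kcal/mol higher than counted from the separated molecules. One caution: in a basis of this size each partner borrows the other's basis functions once the two are close, which lowers the complex and the transition state by a few kcal/mol against the separated molecules (basis-set superposition).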